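`N[CH:1]=O.N/[CH:5]=[CH:8]\O`

On seeing the two structures, the forecaster pictured a direct addition of the formyl carbon-hydrogen bond across the carbon-carbon double bond, in one event and through a ring of four atoms. The forecaster judged a direct addition with no metal and no base thermally unfavourable. The forecaster expected the amino group on C5 to push electron density onto C8, which would then be the natural partner for the carbonyl carbon C1. The forecaster argued that the amide nitrogen should make C1 less electrophilic and that a hydrogen moving from carbon to carbon should be slow. From these points the forecaster inferred one figure for the barrier. For the geometry, the forecaster assumed that C1-C8 would be partly formed and that H1 would be shared between C1 and C5 in a bent arrangement. The forecaster pictured both forming bonds as partly advanced and the double bond as partly broken, so the transition state should sit midway along the path.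

What must be settled now is who carries what. Partner A is `N[CH:1]=O`, which bears C1 and H1, and partner B is `N/[CH:5]=[CH:8]\O`, which bears C5 and C8.

Is there a single saddle point to speak of? The optimised structure has a single imaginary frequency of 681i cm-1, and the path has a single stage.

Then the distances. A length needs a reference, and here the reference is H1-C5 at 1.12 Å at the product end of the path. The optimised structure has H1-C5 at 1.80 Å at the transition state; the forecast of 1.55 Å for H1-C5 is 0.25 Å shorter than the calculated value. The same question goes to the new carbon-carbon bond. Its reference is C1-C8 at 1.54 Å at the product end of the path, and the optimised structure has C1-C8 at 1.58 Å at the transition state. The forecast of 2.15 Å for C1-C8 is 0.57 Å longer than the calculated value. And the bond being given up? It starts from C1-H1 at 1.12 Å at the reactant end of the path and stands at C1-H1 at 1.29 Å at the transition state.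

Lengths of three kinds of bond still need a common measure: bond orders are Wiberg bond orders in the IAO basis and charges are IAO charges, at B3LYP-D3(BJ)/def2-SVP. The structure carries a C1-C8 bond order of 0.85 at the transition state, an H1-C5 bond order of 0.21 and a C1-H1 bond order of 0.62. Counted as progress, C1-C8 has made 93% of its change in bond order, while H1-C5 has made 22% of its change in bond order. Of the bond being given up, the calculation says that C1-H1 has made 31% of its change in bond order. On average the three forming and breaking bonds stand at 48% of their change in bond order, and the blind forecast that the transition state would be central holds: this is a central transition state. What of the order of events? Along the path H1-C5 lags behind C1-C8, and along the path C1-H1 and H1-C5 change together.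

Which way has charge moved by then? Partner B has given up 0.41 e of charge at the transition state, and partner A has taken up 0.41 e of charge at the transition state. The hydrogen in motion shows 0.09 e on H1 at the reactant end of the path and -0.03 e on H1 at the transition state. Which pair of frontier orbitals stands closer? The gap from the HOMO of partner A to the LUMO of partner B at B3LYP-D3(BJ)/def2-SVP, 8.3 eV, is larger than the gap from the HOMO of partner B to the LUMO of partner A at B3LYP-D3(BJ)/def2-SVP, 5.7 eV.

Energies come next, and they need a convention: the level is ωB97M-V/def2-TZVP//B3LYP-D3(BJ)/def2-SVP in the gas phase and the energies are given in electronic energy, unless something else is named; a barrier is counted from the complex of the two partners. What does reshaping each molecule cost? The electronic distortion energy of partner B at B3LYP-D3(BJ)/def2-SVP in the gas phase, 31.6 kcal/mol, is smaller than that of partner A, 52.7 kcal/mol. What do the distorted partners get back from each other? The calculation gives an electronic interaction energy of -37.5 kcal/mol between the two distorted partners at the transition state at B3LYP-D3(BJ)/def2-SVP in the gas phase. Where does the path end? It ends with a reaction energy in electronic energy between the minima at the two ends of the path at ωB97M-V/def2-TZVP//B3LYP-D3(BJ)/def2-SVP in the gas phase that comes to -19.4 kcal/mol.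

One question remains: how high is the pass itself? On the geometries optimised at B3LYP-D3(BJ)/def2-SVP, the saddle point's and those of the minima on both sides, the barrier in electronic energy above the complex of the two partners in the gas phase comes to 54.5 kcal/mol at B3LYP-D3(BJ)/def2-SVP, 56.6 kcal/mol at M06-2X/def2-TZVP and 54.8 kcal/mol at ωB97M-V/def2-TZVP. The blind forecast of 37.0 kcal/mol for the barrier in electronic energy above the complex of the two partners at ωB97M-V/def2-TZVP//B3LYP-D3(BJ)/def2-SVP in the gas phase lies 17.8 kcal/mol under the calculated value.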